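How high is the barrier to turning the amide bond in this molecule? The drawing gives `N1(C(=O)c2c[cH:4][c:6]([NH:8][C:3]([c:2]3[nH]cc[cH:1]3)=[O:7])c(c2)Cl)CCC(N2CCCCC2)CC1`, and the moving part is C3-N8, which joins the carbonyl carbon C3, bonded to O7 and to the pyrrole ring through C2, to N8, which carries H8 and a benzene ring through C6.

The motion is a turn about the carbon-nitrogen bond in an N-aryl amide. On that benzene ring a chlorine sits beside C6, and the opposite ring position carries another amide, leading to a piperidine ring that bears a further piperidine ring. Both energies and geometries rest on OrbMol v2 (a neural network potential).

The forecaster had the structures, the kind of step and a remark on the starting form, and no number. It reasoned that turning C3-N8 broke the overlap feeding the lone pair on N8 into the carbonyl, and that this overlap was already weakened, as the aryl ring competed for that pair and the electron-rich pyrrole donated into the carbonyl, which put the barrier below that of a simple amide. It took the start for the less favourable form, with the aryl ring on the pyrrole side and forced out of plane, losing conjugation and gaining repulsion. In the end form, it judged, the ring could lie almost flat, the hydrogen on C4 could touch O7 weakly and H8 could point toward the ortho chlorine, while the pyrrole kept its contact with the carbonyl in both forms, which made the end the lower one. The climb from that higher start then had to be shorter than the climb from the stable form, and the ortho chlorine was thought to add little strain at the saddle, where the ring could twist freely. Finally it pictured N8 going pyramidal at the saddle and giving up its double-bond character, which stretched C3-N8.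

The scale is gas-phase electronic energy, from the first minimum. The computation shows a barrier of 7.9 kcal/mol. The barrier comes from one starting conformer. For the barrier the guess came to 12.5 kcal/mol, 4.6 kcal/mol too high. The calculation also gives a return barrier of 13.1 kcal/mol. Counted from the start, the final form is 5.2 kcal/mol lower. For end minus start the guess was -4.0 kcal/mol, 1.2 kcal/mol too high. OrbMol v2 aims to copy ωB97M-V with def2-TZVPD.

C3-N8 runs from 1.37 Å through 1.44 Å in the transition state to 1.37 Å. For the axis at the saddle point the forecast was 1.43 Å, 0.01 Å too short. In the form it leaves H8 stands on the side of O7, and in the form it reaches C6 does. At the saddle point both groups on N8 lean toward O7, one on each face of the carbonyl plane. The dihedral angle O7-C3-N8-H8 reads 70° at the transition state, against about 15° in the form it leaves and about 175° in the form it reaches. In the form it leaves the torsion O7-C3-N8-C6 is about -165°, at the saddle point -65°, in the form it reaches about 0°. The total of the bond angles around N8 is 360° in the form it leaves, about 345° in the transition structure and 360° in the form it reaches. C3-O7 stands at 1.21 Å in the transition state, against 1.22 Å in the form it leaves and 1.22 Å in the form it reaches. The group joined through N8-C6 turns as well. The departure from flat about N8-C6 moves from about 40° in the form it leaves to about 30° in the transition structure and to about 5° in the form it reaches. The departure from flat about C3-C2 runs from about 20° in the form it leaves to about 0° at the saddle and to about 5° in the form it reaches. Only one of the two ways over the top was calculated.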